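An acetyl group on one nitrogen, a methyl group on the other nitrogen and a methyl group on one end of a triple bond: all of this can be read straight off the drawing, `CC(=O)[N-:2][N+:8](C)=[CH2:6].C[C:7]#[CH:4]>>CC(=O)[N:2]1[N:8](C)[CH2:6][CH:4]=[C:7]1C`. The step drawn here, read from left to right, is a 1,3-dipolar cycloaddition of an azomethine imine to an alkyne.

The azomethine imine is `CC(=O)[N-:2][N+:8](C)=[CH2:6]`, and its reacting chain runs from N2 through N8 to C6. N2 carries the formal negative charge and the acetyl group, attached through the carbonyl carbon. N8, in the middle of the chain, carries the formal positive charge and a methyl group. C6 is a methylene end, double-bonded to N8, with two hydrogens and no other group. The alkyne is propyne, `C[C:7]#[CH:4]`. C7 bears the methyl group and C4 a single hydrogen, so the two ends of the triple bond are different. The chain also has two different ends, a nitrogen and a carbon.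

As drawn, the methylene carbon C6 joins the hydrogen-bearing C4, and the acetyl-bearing N2 joins the methyl-bearing C7. Two bonds form: C6-C4 and N2-C7. In the same step, C6-N8 drops to a single bond and C4-C7 drops to a double bond. The product, `CC(=O)[N:2]1[N:8](C)[CH2:6][CH:4]=[C:7]1C`, has a new five-membered ring that holds both nitrogens and one carbon-carbon double bond, and it has no formal charges. N2 now bears the acetyl group and C7, while C7 keeps its methyl group and C4 its hydrogen.

Geometries from B3LYP-D3(BJ)/def2-SVP; on them electronic energies in the gas phase, barriers from the separated molecules. The barrier of this step: 8.8 kcal/mol at B3LYP-D3(BJ)/def2-SVP; 12.0 kcal/mol at B3LYP-D3(BJ)/def2-TZVP; the move, +3.2 kcal/mol. Of its class 53 steps are computed alike: for them that move has a median of +3.3 kcal/mol, and eight of ten lie between +2.9 kcal/mol and +4.3 kcal/mol: this step lies inside that span. The barrier at B3LYP-D3(BJ)/def2-SVP with the class's median added came within 1.0 kcal/mol of the barrier at B3LYP-D3(BJ)/def2-TZVP in eight of ten or more of these steps: allow for as much on a next step of the class. For this step the sum is 12.1 kcal/mol and the barrier at B3LYP-D3(BJ)/def2-TZVP 12.0 kcal/mol: 0.1 kcal/mol apart, within the allowance.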